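At the saddle point of this step, which of the new bonds is really there, and what does getting there cost?

The step as drawn: `c1csc([C:6]#[CH:4])c1.C1CO[BH:3]O1>>c1csc(/[CH:6]=[CH:4]/[B:3]2OCCO2)c1`.

As drawn, from left to right, this step is a hydroboration of an alkyne by a free monomeric borane, boron and hydrogen adding to one side over four centres.

Partner A is `[CH:4]#[C:6]c1cccs1`, which bears C4 and C6, and partner B is `[BH:3]1OCCO1`, which bears H3 and B3.

Partner A carries a five-membered ring with one sulfur atom. That ring sits on C6, and C4 is the alkyne end that bears a hydrogen. Partner B is a five-membered ring of boron, two oxygens and two carbons. Its boron, B3, bears H3.

Reading the two sides: C4-B3 forms, C6-H3 forms and B3-H3 breaks, while C4-C6 is drawn triple on the left and double on the right. So boron ends on C4 and H3 ends on C6. Boron keeps both of its oxygens throughout.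

Open questions for me: Which partner sends charge to which? How long are the three bonds at the saddle point? Which of them has come furthest? Does the path pause at an intermediate?

Frontier orbitals are the place to begin on charge: the gap from the HOMO of partner A to the LUMO of partner B at B3LYP-D3(BJ)/def2-SVP, 7.1 eV, is larger than the gap from the HOMO of partner B to the LUMO of partner A at B3LYP-D3(BJ)/def2-SVP, 6.5 eV. A note for later me: by bond order is meant the Wiberg bond order in the IAO basis, by charge the IAO charge, at B3LYP-D3(BJ)/def2-SVP. In the calculation, partner A has given up 0.27 e of charge at the transition state, and partner B has taken up 0.27 e of charge at the transition state. On C6, the atom that receives H3, the calculation has -0.03 e on C6 at the reactant end of the path and 0.13 e on C6 at the transition state.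

Now the geometry. On the reactant side the optimised structure has B3-H3 measuring 1.20 Å at the reactant end of the path. The saddle point then shows C4-B3 at 1.70 Å and C6-H3 at 1.76 Å and B3-H3 at 1.28 Å at the transition state. Toward the product, the path reaches C4-B3 measuring 1.54 Å at the product end of the path and C6-H3 measuring 1.10 Å.

Next, how far has each bond come? C4-B3 has made 60% of its change in bond order at the transition state. For the two bonds to H3, C6-H3 has made 18% of its change in bond order, and B3-H3 has made 29% of its change in bond order. At the transition state, C4-B3 is further along than C6-H3, and at the transition state, C4-B3 is further along than B3-H3. The three forming and breaking bonds have made 36% of their change in bond order on average at the transition state, and the saddle point is early. Along the whole route, the path has a single stage.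

What remains is the cost. Unless something else is named, barriers are counted from the complex of the two partners and given in electronic energy, in the gas phase, at ωB97M-V/def2-TZVP//B3LYP-D3(BJ)/def2-SVP. Getting over the saddle point takes a 42.1 kcal/mol barrier at ωB97M-V/def2-TZVP//B3LYP-D3(BJ)/def2-SVP in the gas phase, in electronic energy, above the complex of the two partners. The step closes with a reaction energy of -44.8 kcal/mol at ωB97M-V/def2-TZVP//B3LYP-D3(BJ)/def2-SVP in the gas phase, in electronic energy, between the minima at the two ends of the path.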